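`CC(C)[C:1]1=[C:10](Cl)[C:4](=[O:5])[C:6](=[O:2])[O:3]1>>CC(C)[C:1]([C:10](Cl)=[C:4]=[O:5])=[O:3].[C-:6]#[O+:2]` and `Clc1cccc([C:1]2=[C:10](Cl)[C:4](=[O:5])[C:6](=[O:2])[O:3]2)c1>>[O+:2]#[C-:6].Clc1cccc([C:1](=[O:3])[C:10](Cl)=[C:4]=[O:5])c1`.

The two reactions shown share their class: either one, taken from left to right as drawn, is a loss of carbon monoxide from a furan-2,3-dione to an alpha-oxoketene.

The single change: the group on C1 is isopropyl in the isopropyl member and 3-chlorophenyl in the 3-chlorophenyl member. The rest of the drawing is the same for both reactions, so I'll describe it once. Left-hand side: one molecule, a five-membered ring with a single ring oxygen. Its ring atoms in sequence are O3, C1, C10, C4 and C6. C1 and C10 share a double bond, C10 carries the chlorine, and C4 and C6 are carbonyl carbons bearing O5 and O2. Right-hand side: two molecules. One is carbon monoxide, made of C6 and O2. The other is the open-chain alpha-oxoketene, with C1 as its ketone carbon and with C10, C4 and O5 as its ketene unit. Gone on the right: O3-C6 and C6-C4, which opens the ring and takes C6 out. No new pair of atoms is joined. What the right-hand side has instead are new multiple bonds: O3-C1 rises to a double bond, C4-C10 rises to a double bond and C6-O2 rises to a triple bond, while C10-C1 drops to a single bond. The changed group sits directly on C1 on both sides, and C1 is an atom whose bonds change. In the 3-chlorophenyl member, the aryl chlorine lies further off, at ring position three counted from the carbon bonded to C1.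

One definition serves both members: right-hand side less left-hand side, taken between the separate, relaxed molecules of the two sides; lower means further towards the negative; at 1.0 kcal/mol or less apart, two reaction energies are too close to call; neither the kind of energy nor the medium changes: each number is an electronic reaction energy in the gas phase; the structures of reactants and products were optimised once, at B3LYP-D3(BJ)/def2-SVP, and both levels use them.

Taken at M06-2X/def2-TZVP, the reaction energy is 19.4 kcal/mol in the isopropyl member's case and 21.4 kcal/mol in the 3-chlorophenyl member's; the isopropyl member's reaction energy is the lower of the two, by 2.0 kcal/mol.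

The isopropyl member's reaction energy at ωB97M-V/def2-TZVP amounts to 19.0 kcal/mol, the 3-chlorophenyl member's to 20.0 kcal/mol; the two differ by 1.0 kcal/mol: too close to call.

The 3-chlorophenyl member's reaction energy less the isopropyl member's equals the energy of an exchange on paper, in which the 3-chlorophenyl member's reaction runs forwards and the isopropyl member's backwards.

Putting ωB97M-V/def2-TZVP in place of M06-2X/def2-TZVP shifts the isopropyl member's reaction energy by -0.4 kcal/mol and the 3-chlorophenyl member's by -1.4 kcal/mol; that takes the difference from +2.0 kcal/mol to +1.0 kcal/mol: a change of 1.0 kcal/mol.

Within the class (345 counted pairs from 238 reactions), a pair's difference changes by a median of 0.2 kcal/mol, against 0.6 kcal/mol for a reaction energy alone, both as sizes; in eight pairs out of ten the change is 0.7 kcal/mol or less; of 197 pairs with a lower member at M06-2X/def2-TZVP, that member is still the lower at ωB97M-V/def2-TZVP in 184, the other one in none, and the call is too close in 13; that count includes this pair.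

If the pair is a new one of this class, carry the difference at M06-2X/def2-TZVP over unchanged; eight times out of ten the difference at ωB97M-V/def2-TZVP lies within 0.7 kcal/mol of that; the lower member stays the lower in 184 of 197 pairs that can be ranked; one reaction energy alone shifts by 0.6 kcal/mol in the median, at least double the 0.2 kcal/mol of a difference; the 0.7 kcal/mol reflects how the differences scatter, not how accurate either level is.

This pair's own difference changes by 1.0 kcal/mol between the two settings, outside the rule's 0.7 kcal/mol; and a ranking is possible at M06-2X/def2-TZVP (the isopropyl member lower) but not at ωB97M-V/def2-TZVP.

How often such an estimate holds was counted on some computed cases of the class; for further cases it may hold less often.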